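Student: Given this structure, which bonds change in this step, and how high is its barrier?

Tutor: Take the step as drawn, `O=C(C(F)(F)F)[C@@H:3]1[CH2:5][C:9](=O)[O:8]1>>O=[C:9]=[O:8].O=C(C(F)(F)F)[CH:3]=[CH2:5]`. As drawn, from left to right, this step is a loss of carbon dioxide from a beta-lactone ([2+2] cycloreversion to an alkene). Start with the groups. C3 is a ring carbon that bears one hydrogen, the ring oxygen O8, the methylene carbon C5 and a trifluoroacetyl group, which is a ketone carbonyl carrying a trifluoromethyl group. The drawing also marks C3 as a stereocentre. C5 is a methylene carbon with two hydrogens, bonded to C3 and to C9. C9 is the lactone carbonyl carbon: it holds an exocyclic oxygen by a double bond, and it has single bonds to C5 and to O8. O8 links C9 to C3. The reactant is therefore one four-membered ring made of C3, C5, C9 and O8, and the trifluoroacetyl group is attached to that ring at C3. All the species are neutral as drawn, and no bond inside the trifluoroacetyl group appears among the changes.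

Now the bonds. C5-C9 breaks and C3-O8 breaks. These two ring bonds share no atom, so the ring divides into two pieces: one holds C3 and C5, and the other holds C9 with both of its oxygens. No ring remains in either product. What is new in the first piece is the double bond: C5-C3 rises to a double bond. C3 now bears one hydrogen and the trifluoroacetyl group and is a stereocentre no longer, and C5 is a terminal methylene, which gives the vinyl ketone `C=CC(=O)C(F)(F)F`. In the second piece, O8-C9 rises to a double bond, and C9 now holds two oxygens by double bonds, which gives carbon dioxide, `O=C=O`.

B3LYP-D3(BJ)/def2-SVP for energies, geometries and harmonic frequencies alike, an ideal gas at 298.15 K and 1 atm; in this class one molecule passes through the saddle point, and barriers count from the reactant at its lowest located minimum. The Gibbs free energy of activation is the electronic barrier plus the changes in zero-point energy and thermal enthalpy, plus the entropy term, which is minus the temperature times the change in entropy. A correction of -3.0 kcal/mol leads from 39.3 kcal/mol in electronic energy to 36.3 kcal/mol in free energy. One molecule keeps its translation and nearly all its rotation: the entropy term alone comes to -0.7 kcal/mol. 170 reactions of the class are counted: their median correction is -2.9 kcal/mol, and four of five run from -3.4 kcal/mol to -2.3 kcal/mol; here it lies inside that range. A margin of 0.6 kcal/mol around the electronic barrier less 2.9 kcal/mol took in at least four in five of these reactions: keep it for a further reaction. Here: 39.3 kcal/mol less 2.9 kcal/mol leaves 36.4 kcal/mol, against 36.3 kcal/mol computed: 0.1 kcal/mol apart, inside the margin.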